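The alkene `C/[CH:5]=[CH:1]/C(F)(F)F` carries a methyl group on C5 and a trifluoromethyl group on C1, and the drawing places these two groups trans across the C5-C1 double bond. Each alkene carbon also bears one hydrogen, so the two ends of the double bond differ in one substituent. The peroxy acid `C[C:3](=[O:10])[O:7][OH:2]` has a methyl group on C3, a carbonyl oxygen O10 doubly bonded to C3, and a peroxide link that runs from C3 through O7 to O2. The outer oxygen O2 is bonded to O7 and to H2 and to nothing else. Along the peroxy acid the atoms run H2, O2, O7, C3, O10, a chain of five atoms with H2 and O10 at its two ends.

The reaction as drawn is `C/[CH:5]=[CH:1]/C(F)(F)F.C[C:3](=[O:10])[O:7][OH:2]>>C[C@@H:5]1[C@@H:1](C(F)(F)F)[O:2]1.C[C:3]([OH:10])=[O:7]`.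

The right side holds the epoxide `C[C@H:5]1[O:2][C@@H:1]1C(F)(F)F`, a three-membered ring of two carbons and one oxygen, and acetic acid `C[C:3](=[O:7])[OH:10]`. Reading the labels across the arrow, O2 ends up bonded to both alkene carbons: C5-O2 and C1-O2 form, and the ring closes. O2-O7 breaks, which separates O2 from the acid part. O2-H2 breaks as well, and H2-O10 forms, a new bond that joins the two ends of the chain. The hydrogen therefore ends on the former carbonyl oxygen. In the acid part, C3-O10 drops to a single bond and O7-C3 rises to a double bond, so O7 is now the carbonyl oxygen and O10 the hydroxyl oxygen. C5-C1 drops to a single bond, with the methyl group still on C5 and the trifluoromethyl group still on C1. Three bonds form, two break and three change their order, and all eight changes belong to the same step. How high does the transition state of this step stand?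

No structure was relaxed in a solvent: each number there rests on single points at the gas-phase geometries and is set against the gas phase; energies are electronic, at B3LYP-D3(BJ)/def2-SVP, the barrier counted from the complex of the two partners; 0.5 kcal/mol or less counts as about the same. For this step the calculation gives a barrier of 22.3 kcal/mol in the gas phase. For acetonitrile, the conductor-like model lowers the barrier by 3.3 kcal/mol; SMD lowers it by 2.6 kcal/mol. For toluene, the conductor-like model lowers the barrier by 1.7 kcal/mol; SMD lowers it by 1.1 kcal/mol. Of the two solvents in the conductor-like model, acetonitrile gives the lower barrier, by 1.6 kcal/mol. The charges are IAO charges. The named atoms are, as drawn, C5 and C1 of the alkene and O2, O7, C3, O10 and H2 of the peroxy acid, and the bonds that change at them are C5-O2, C1-O2, H2-O10, O2-H2, O2-O7, O7-C3, C5-C1 and C3-O10. Signs aside, the named atoms bear about as much charge at the transition state as at the reactant end of the path. Of every 100 steps computed alike whose named atoms bear about as much charge, signs aside, at the transition state, acetonitrile in the conductor-like model lowers the barrier in 46, leaves it about the same in 36 and raises it in 18: this step is one of the 46 with the lower barrier; in SMD acetonitrile lowers this step's barrier.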